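How high is the barrier of this step, and how far does that number differ from one level of theory to another?

Let us read the drawing together: `Cl[C:3]([CH:7]=[CH2:1])=[CH2:2].C/[CH:6]=[CH:5]/C=O>>C[C@@H:6]1[CH2:1][CH:7]=[C:3](Cl)[CH2:2][C@H:5]1C=O`. On the diene `[CH2:1]=[CH:7][C:3](=[CH2:2])Cl`, the chlorine sits on C3, an inner carbon, right next to the reacting end C2. The other inner carbon, C7, carries a hydrogen and stands next to the reacting end C1. On the dienophile `C/[CH:6]=[CH:5]/C=O`, C6 carries a methyl group and C5 carries a formyl group, and these two carbons are the reacting atoms. Now go through the bonds. C1-C6 forms and C2-C5 forms. C7-C3 rises to a double bond, C1-C7 drops to a single bond, C3-C2 drops to a single bond, and C6-C5 drops to a single bond. The product is a ring of six carbons that keeps the chlorine on C3.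

As drawn, from left to right, this step is a Diels-Alder reaction.

The saddle point of this step and the minima on both sides were optimised at B3LYP-D3(BJ)/def2-SVP. At that saddle point the reacting atoms form a ring of six atoms; it is exo, with the formyl group as reference group, and s-cis at the carbonyl group on C5. Two questions are open: how high does the saddle point stand above the reactants, and what is the energy of the whole reaction? A third comes with them: how far do both numbers differ at other levels?

The setting, unless another is named: electronic energy, B3LYP-D3(BJ)/def2-SVP, the gas phase, with a barrier measured from the separated molecules.

The climb from the two reactants comes out as a barrier of 12.8 kcal/mol at B3LYP-D3(BJ)/def2-SVP in the gas phase, in electronic energy, above the separated molecules. The whole step, from reactants to product, carries a reaction energy of -42.4 kcal/mol at B3LYP-D3(BJ)/def2-SVP in the gas phase, in electronic energy, between the separate, relaxed molecules of the two sides.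

Every other level here is a single point on those optimised structures, and the name behind the double slash tells you where the structures came from. Take the next name on the list. The calculation now yields a barrier of 11.0 kcal/mol at PBE0-D3(BJ)/def2-SVP//B3LYP-D3(BJ)/def2-SVP in the gas phase, in electronic energy, above the separated molecules. For the whole step, this single point carries a reaction energy of -52.7 kcal/mol at PBE0-D3(BJ)/def2-SVP//B3LYP-D3(BJ)/def2-SVP in the gas phase, in electronic energy, between the separate, relaxed molecules of the two sides. Set against B3LYP-D3(BJ)/def2-SVP, PBE0-D3(BJ)/def2-SVP//B3LYP-D3(BJ)/def2-SVP lowers the barrier, counted from the separated molecules, by 1.8 kcal/mol; both barriers are in electronic energy in the gas phase.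

One more name remains. This single point yields a barrier of 16.5 kcal/mol at ωB97X-D/def2-SVP//B3LYP-D3(BJ)/def2-SVP in the gas phase, in electronic energy, above the separated molecules. For the whole step, it carries a reaction energy of -50.7 kcal/mol at ωB97X-D/def2-SVP//B3LYP-D3(BJ)/def2-SVP in the gas phase, in electronic energy, between the separate, relaxed molecules of the two sides. Set against B3LYP-D3(BJ)/def2-SVP, ωB97X-D/def2-SVP//B3LYP-D3(BJ)/def2-SVP raises the barrier, counted from the separated molecules, by 3.7 kcal/mol; both barriers are in electronic energy in the gas phase. Outside that comparison, ωB97M-V/def2-TZVP, which benchmarks usually find more accurate, gives this step a barrier of 19.6 kcal/mol and a reaction energy of -43.7 kcal/mol on the same geometries.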